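In `O=[C:6]1O[NH:1][NH:4][CH2:2]1>>[NH:4]=[CH2:2].O=[C:6]1O[NH:1]1`, the bond to be made is N1-C6, and the bonds to be broken are C2-C6 and N1-N4. In this step a carbon-nitrogen bond forms, a carbon-carbon bond breaks, a nitrogen-nitrogen bond breaks and a carbon-nitrogen single bond becomes a double bond; the steps of its class, steps that start from one molecule, taken from a public data set and computed anew, all share this pattern of bonds between the same elements. For the class it counts which bonds change and which of them share an atom, nothing else in the molecule; no member has more than 9 non-hydrogen atoms. The reactant is a five-membered ring that runs through C6, the ring oxygen, N1, N4 and C2, with C2 closing back onto C6. C6 is a carbonyl carbon: it carries a doubly bonded oxygen outside the ring and a single bond to the ring oxygen, which is also bonded to N1. N1 and N4 are joined to each other and each bears one hydrogen, and C2 is a methylene carbon between N4 and C6. Cutting C2-C6 and N1-N4 divides the ring into two parts: one holds C2 and N4, the other holds C6, the ring oxygen and N1. At the saddle point the reacting atoms C6, C2, N4 and N1 form a ring of four atoms. C2-N4 rises to a double bond, giving methanimine, in which C2 bears two hydrogens and N4 one. N1-C6 is the new bond of the other product and closes a three-membered ring of C6, the ring oxygen and N1; there C6 bears the carbonyl oxygen and N1 its hydrogen. The two barriers told here count from the minimum at the reactant end of the path; in this class one molecule passes through the saddle point; all at B3LYP-D3(BJ)/def2-SVP in the gas phase, the geometries and harmonic frequencies too. The zero-point energy is the vibrational energy left at absolute zero; the saddle point's share less the starting point's is added to the electronic barrier. This step's barrier is 86.7 kcal/mol in electronic energy and 82.5 kcal/mol with zero-point energy: a correction of -4.2 kcal/mol. -3.0 kcal/mol is the median correction over 55 of the class's steps, and -3.9 kcal/mol to -1.9 kcal/mol holds four in five of them; the step told here lies under that range. Taking 3.0 kcal/mol off the electronic barrier of each of these steps gave the one with zero-point energy to within 1.1 kcal/mol in at least four cases in five: the margin to keep. Here: 83.7 kcal/mol with the median correction, 82.5 kcal/mol by the calculation: 1.2 kcal/mol apart, outside the margin.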